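In the step `C[C:1](=[O:9])[N-:4][N+:8]#[C:3]c1ccco1>>C[c:1]1[o:9][c:3](-c2ccco2)[n:8][n:4]1`, C1 carries a methyl group and the carbonyl oxygen O9 and is bonded to the negatively charged N4, while C3, triply bonded to the positively charged N8, carries a furan ring through the ring carbon next to the furan oxygen. As drawn, from left to right, this step is a ring closure of an N-acyl nitrile imine to a 1,3,4-oxadiazole. The reactant is an open chain running C1, N4, N8, C3, with its two formal charges on the adjacent atoms N4 and N8. The product is neutral: a five-membered ring of C1, O9, C3, N8 and N4, joined to the furan ring by a single bond at C3. The new bond is C3-O9, which closes that ring. O9 has one neighbour in the reactant and two in the product. C3 has two neighbours in the reactant and three in the product. C1-O9 drops to a single bond. N4-C1 rises to a double bond. C3-N8 is drawn triple in the reactant and double in the product. Barriers are heights above the reactant at its lowest located minimum; all barriers rest on electronic energies from B3LYP-D3(BJ)/def2-SVP; the geometries are those optimised in the gas phase, and a solvent model enters by single-point energies on them. This step has a barrier of 5.7 kcal/mol in the gas phase and one of 5.5 kcal/mol in a conductor-like polarizable continuum model of toluene, a shift of -0.2 kcal/mol with the change of medium. Among the steps counted for the class, 134 in all, the median of the shifts is +0.8 kcal/mol, and +0.3 kcal/mol to +1.0 kcal/mol is the span of eight in ten; this step, itself counted, lies below that span. Should a further step of the class come up, the estimate of the barrier in the conductor-like model of toluene is the value in the gas phase plus 0.8 kcal/mol; that estimate has a margin of 0.5 kcal/mol (so far does the span reach from its median); what the margin covers is the shift's spread among the counted steps, not a model's error; more than half of the median shift is margin here (0.5 kcal/mol of 0.8 kcal/mol): the direction carries to a further step, the size much less so. Taking this step as the case, 5.7 kcal/mol plus 0.8 kcal/mol is 6.5 kcal/mol, and the calculation in the conductor-like model of toluene has 5.5 kcal/mol, a distance of 1.0 kcal/mol, outside the margin; without the 0.8 kcal/mol of the rule the gap is 0.2 kcal/mol, the smaller of the two: here the 0.8 kcal/mol takes the estimate further off.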